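You ask which bonds change in this step: `Clc1ccc2c(c1)[C:1](=[O:7])CCS2.[FeH2:6]<-1<-2(<-[C-]#[O+])<-[P:2](CC[NH:9]2CC[P:4]1(C(C)C)C(C)C)(C(C)C)C(C)C>>[FeH+:6]<-1<-2(<-[C-]#[O+])<-[NH:9](CC[P:2]1(C(C)C)C(C)C)CC[P:4]2(C(C)C)C(C)C.Clc1ccc2c(c1)[C@H:1]([O-:7])CCS2`. By the drawing, C1-H6a forms while Fe6-H6a breaks. In kind, the step is a hydride transfer from iron to a carbonyl carbon, which gives an ion pair. An arrow in the drawing is a bond whose two electrons come from the ligand. The ligands on Fe6 at the start include carbon monoxide and an amine pincer with two diisopropylphosphino arms. Fe6 also carries the hydrides H6b and H6a, and N9 carries H9 and joins P2 and P4 through ethylene chains. In the ketone, C1 is bonded to O7 and sits in a sulfur-containing ring fused to a benzene ring that bears chlorine. The origin of energies and geometries is the neural network potential OrbMol v2. At the start the two drawn molecules lie together as one complex.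

The forecaster had the drawing, the kind of step, the method and a note on the starting form, but no number. The forecaster took H6b and H6a as lying opposite each other on iron, each pushing hard on the other, which left H6a strongly hydridic and its bond to Fe6 weak. The phosphino arms and the amine fed iron with electron density, it reasoned, while only the carbon monoxide drew any away, and H6b gained as well, as iron was heading for a cation with a vacant site opposite H6b. The forecaster judged the ketone a fairly good acceptor, reasoning that the chlorine helped the growing alkoxide while conjugation with the ring and donation from sulfur took a little away. It saw the key help in a hydrogen bond from H9 to O7, strengthening as charge built, in a gas phase where separating charge was otherwise costly. With the hydride activated and that help present from the outset, it judged the barrier low. It placed the ion pair a little above the outset, despite the tight contact and the electrostatic attraction, as the new carbon-hydrogen bond did not quite pay for the charge separation. With the energies almost balanced and so strong a donor, it pictured a somewhat early top, with H6a still far from C1 and the bond from Fe6 to H6a only moderately stretched.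

Here is what the calculation found. All three points were computed with paired spins, as a singlet. OrbMol v2 approximates ωB97M-V/def2-TZVPD; a small network trained at that level on similar steps corrected its electronic energies. Zero-point energy is missing from the electronic energies, while a hydrogen moves in this step. Counting starts at the first minimum, with gas-phase electronic energy. This step carries a 6.9 kcal/mol barrier. The barrier is counted from one conformer and arrangement of the partners, and a lower one is not ruled out. The second minimum sits 4.4 kcal/mol above the first. In one direction, forward or back, the barrier is near the error of the method.

Now look at the atoms themselves. C1-H6a is 1.58 Å at the top, and Fe6-H6a reads 1.68 Å at the top. At the top O7···H9 stands at 1.94 Å, and N9-H9 is 1.03 Å at the top. O7-C1 reads 1.25 Å at the top. At the top Fe6-H6b measures 1.54 Å, and at the top Fe6-N9 reads 2.08 Å. Fe6-P4 measures 2.21 Å at the top, and Fe6-P2 is 2.21 Å at the top. Bond lengths at the start and the end are left out, as too few were checked. The step ends at an ion pair, in which O7 is held by H9 on N9. The drawing leaves it out, but at the end H6a is still held by Fe6 as well.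

Now set the forecast beside the calculation. The forecast of 7.0 kcal/mol for the barrier was 0.1 kcal/mol too high. On end minus start the forecaster offered 2.0 kcal/mol, which is 2.4 kcal/mol too low. The guess of 1.62 Å for C1-H6a in the transition structure ended up 0.04 Å too long. The guess for Fe6-H6a in the transition structure, 1.67 Å, proved 0.01 Å too short.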